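Any discussion of this step has to begin with what the forecaster could see and what it could not. The forecaster could see the structures, the level, the medium and the list of bonds that change; it could see no number of the calculation, neither an energy nor a length nor a bond order.

The reactant `C[C:8](=O)[CH2:6][CH:2](C)[C:4](N)=O` carries a ketone carbon, C8, joined through the methylene carbon C6 to C2, and C2 bears a methyl group and the amide carbon C4. The products are `[CH2:6]=[CH:2]C` and `C[C:8](=O)[C:4](N)=O`. C2-C4 and C6-C8 break, C4-C8 forms, and C2-C6 rises to a double bond. The reacting atoms form a ring of four: C2, C6, C8 and C4.

The forecaster reasoned that this ring would make the step a thermally disfavoured four-center fragmentation. The forecaster inferred a figure for the barrier from that picture. The forecaster expected both breaking bonds to be stretched at the transition state. The forecaster expected C2-C4 to be a little longer than C6-C8, because the amide carbon would be leaving the more substituted carbon C2, where the alkene pi bond should already be forming. The forecaster assumed that bond breaking and bond making would advance about equally, and it concluded that the transition state should sit centrally along the path.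

The calculation speaks to each of these items in turn. For the energies, unless something else is named, an energy here is an electronic energy at ωB97M-V/def2-TZVP on geometries from B3LYP-D3(BJ)/def2-SVP in the gas phase, and a barrier is counted from the minimum at the reactant end of the path. For the climb from the reactant, the calculation gives a barrier in electronic energy above the minimum at the reactant end of the path at ωB97M-V/def2-TZVP//B3LYP-D3(BJ)/def2-SVP in the gas phase that comes to 79.7 kcal/mol. The blind forecast of 70.0 kcal/mol for the barrier in electronic energy above the minimum at the reactant end of the path at ωB97M-V/def2-TZVP//B3LYP-D3(BJ)/def2-SVP in the gas phase lies 9.7 kcal/mol under the calculated value. The overall step comes with a reaction energy of 22.4 kcal/mol in electronic energy between the minima at the two ends of the path at ωB97M-V/def2-TZVP//B3LYP-D3(BJ)/def2-SVP in the gas phase. The path runs in one stage.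

Geometry is the next question, beginning on the amide side of the ring. The path starts from C2-C4 measuring 1.54 Å at the reactant end of the path and reaches C2-C4 measuring 2.31 Å at the transition state. The forecast of 2.25 Å for C2-C4 is 0.06 Å shorter than the calculated value and counts as a hit. On the ketone side, the path starts from C6-C8 measuring 1.53 Å at the reactant end of the path and reaches C6-C8 measuring 1.61 Å at the transition state. The forecast of 2.15 Å for C6-C8 is 0.54 Å longer than the calculated value. Across the ring, the optimised structure has C4-C8 measuring 1.88 Å, and the path ends with C4-C8 measuring 1.55 Å at the product end of the path.

For the state of each bond, the charges are IAO charges and the bond orders are of Wiberg's kind, in the IAO basis, at B3LYP-D3(BJ)/def2-SVP. The saddle point holds C4-C8 with a bond order of 0.51 at the transition state, C2-C4 with a bond order of 0.20 and C6-C8 with a bond order of 0.79. Between the two alkene carbons stands C2-C6 with a bond order of 1.13.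

The ring carbons can be followed by their charges as well. C2 has -0.13 e on C2 at the reactant end of the path and 0.03 e on C2 at the transition state. C4 has 0.43 e on C4 at the reactant end of the path and 0.34 e on C4 at the transition state. C6 has -0.28 e on C6 at the reactant end of the path and -0.29 e on C6 at the transition state. C8 has 0.39 e on C8 at the reactant end of the path and 0.28 e on C8 at the transition state.

Expressed as progress of each bond, C2-C4 has made 79% of its change in bond order, and C6-C8 has made 19% of its change in bond order. C4-C8 has made 58% of its change in bond order. Along the path C6-C8 lags behind C2-C4. The three forming and breaking bonds have made 52% of their change in bond order on average at the transition state. On the position of the saddle point along the path, the blind forecast that the transition state would be central holds: the transition state is central.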